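`C=N[CH:2]([OH:4])[CH:3]=[O:5]`

Look at the groups on two neighbouring carbons, C2 and C3, in this step: `C=N[CH:2]([OH:4])[CH:3]=[O:5]>>C=N[C:2](=[O:4])[CH2:3][OH:5]`. A carbon-hydrogen bond forms, a hydrogen-oxygen bond forms, a carbon-hydrogen bond breaks, a hydrogen-oxygen bond breaks, a carbon-oxygen single bond becomes a double bond and a carbon-oxygen double bond becomes a single bond: this pattern the step shares with the other members of its class, steps that start from one molecule, all from two public data sets, all recomputed alike. The class takes in which changing bonds share an atom and leaves out all else in a structure; in size the members go up to 10 non-hydrogen atoms.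

What does C2 carry in the reactant? You find four partners on it: the hydroxyl oxygen O4 with its hydrogen H4, the hydrogen H2, the nitrogen of an imine group with a methylene end, and C3. And what is C3? It is the carbon of an aldehyde group, with a hydrogen of its own and a double bond to O5. The whole molecule is open-chain, and it reacts alone, with no partner.

Which hydrogens change places? H2 starts on C2 and H4 starts on O4, and in this step the C2-H2 bond breaks and the O4-H4 bond breaks. Where do they end up? H2 moves to C3, where the C3-H2 bond forms, and H4 moves to O5, where the O5-H4 bond forms. Meanwhile C2-O4 rises to a double bond and C3-O5 drops to a single bond. At the saddle point the reacting atoms form a ring of six atoms. What is new in the product? C2 is now a carbonyl carbon, and C3 is a methylene carbon bearing a hydroxyl group.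

Barriers from the minimum at the reactant end of the path, in electronic energy, in the gas phase, on geometries optimised at B3LYP-D3(BJ)/def2-SVP. Between B3LYP-D3(BJ)/def2-SVP and ωB97M-V/def2-TZVP this step's barrier moves by +4.4 kcal/mol: from 34.1 kcal/mol to 38.5 kcal/mol. Of its class 80 steps are computed alike: for them that move has a median of +3.2 kcal/mol, and eight of ten lie between +1.9 kcal/mol and +5.4 kcal/mol: this step lies inside that span. A next step of this class computed alike: its barrier at B3LYP-D3(BJ)/def2-SVP plus the class's median, give or take 2.2 kcal/mol, is what to expect at ωB97M-V/def2-TZVP: it held in eight of ten or more of these steps. This step's own barriers, 34.1 kcal/mol at B3LYP-D3(BJ)/def2-SVP and 38.5 kcal/mol at ωB97M-V/def2-TZVP, differ by 4.4 kcal/mol; with the median added the sum reads 37.3 kcal/mol and misses by 1.2 kcal/mol: within the allowance. This step is itself among the 80 steps counted.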